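The reactant `[H]/N=[CH:8]/[C:1](=C)/[C:7](O)=[N:6]/C` carries three groups on C1: a terminal methylene, the imine carbon C8 with its hydrogen and its N-H nitrogen, and C7. C7 bears a hydroxyl group and is drawn with a double bond to N6, which holds a methyl group. With labels the step reads `[H]/N=[CH:8]/[C:1](=C)/[C:7](O)=[N:6]/C>>[H]/N=[CH:8]/[N:6](C)[C:7](O)=[C:1]=C`.

What has to happen? C8-N6 forms and C1-C8 breaks. In the drawn structures C7-C1 rises to a double bond, and C7-N6 drops to a single bond. C1 then stands between two double bonds in the product `[H]/N=[CH:8]/[N:6](C)[C:7](O)=[C:1]=C`. The reacting atoms C1, C7, N6 and C8 make a ring of four atoms at the transition state.

What would one expect from the structures alone? The forecaster reasoned that a shift of a carbon across a four-membered arrangement should be orbitally disfavoured. It reasoned that the reactant has an extended conjugated system, and that the product would give this up for a cumulated one. The forecaster concluded that both points should make the barrier high. It expected the old bond to loosen before the migrating carbon could reach the lone pair on nitrogen. The forecaster thought that an energy-costing step should place the transition state late. It expected the separation of loosening from bond making to give the path two stages.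

Two conventions are needed for following the path. For the energies, barriers are counted from the minimum at the reactant end of the path; unless something else is named they are given in electronic energy, in the gas phase, at B3LYP-D3(BJ)/def2-SVP. For the bonds, by bond order is meant the Wiberg bond order in the IAO basis.

Where do C8 and its two partners stand in the opening part of the stretch? The calculation gives a point there: 25% into the stretch of the path in which the bonds change, the electronic energy at B3LYP-D3(BJ)/def2-SVP in the gas phase stands at 39.7 kcal/mol above the minimum at the reactant end of the path; C8-N6 is 2.03 Å long (bond order 0.19), C1-C8 is 1.55 Å long (0.95).

Where does the top of the path lie? According to the calculation, the transition state comes at 53% of the stretch of the path in which the bonds change. On its position: the blind forecast that the transition state would be late does not hold: judged by how far the bond changes have come, the transition state is central.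

How high is that top? The calculation gives a barrier of 63.3 kcal/mol in electronic energy above the minimum at the reactant end of the path at B3LYP-D3(BJ)/def2-SVP in the gas phase. A second level on the same geometry gives a barrier of 64.3 kcal/mol in electronic energy above the minimum at the reactant end of the path at ωB97M-V/def2-TZVP//B3LYP-D3(BJ)/def2-SVP in the gas phase. On the height: the blind forecast of 47.0 kcal/mol for the barrier in electronic energy above the minimum at the reactant end of the path at B3LYP-D3(BJ)/def2-SVP in the gas phase came out 16.3 kcal/mol too low.

How do the two bonds at C8 stand to each other at the top? There, C8-N6 is further along than C1-C8 at the transition state. As markers along the path, C8-N6 is half changed at 43% of the stretch of the path in which the bonds change, and C1-C8 is half changed at 56% of that stretch. On the sequence: the blind forecast that C1-C8 would change before C8-N6 along the path has the numbers leaning against it: they put C8-N6 ahead, though not by enough on every measure for a firm call. On the shape of the path: the forecast that the path would run in two stages does not hold: the path runs in one stage.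

What remains to look at is the end of the stretch, where C8 should be looked for beside N6. The calculation gives this: 100% into the stretch of the path in which the bonds change, the electronic energy at B3LYP-D3(BJ)/def2-SVP in the gas phase stands at 33.7 kcal/mol above the minimum at the reactant end of the path; C8-N6 is 1.41 Å long (bond order 1.03), C1-C8 is 2.59 Å long (0.02).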